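`Cl[C:7]([CH:1]=[CH2:9])=[CH2:3].O=C[C:2](Cl)=[CH2:8]`

Six carbon atoms make up the ring in which the bonds change, and the transition state that holds them is exo, with the diene s-cis. Four of the six, in the chain order C3, C7, C1, C9, belong to the diene `C=CC(=C)Cl`, which with its labels reads `Cl[C:7]([CH:1]=[CH2:9])=[CH2:3]`. C7-C3 and C9-C1 are its double bonds, and C1-C7 is the single bond between them. C3 and C9 are methylene ends, C1 carries one hydrogen, and C7 carries a chlorine atom. The other two atoms of the ring, C2 and C8, belong to the alkene `C=C(Cl)C=O`, which with its labels reads `O=C[C:2](Cl)=[CH2:8]`. Its double bond is C2-C8. C8 is a methylene end, and C2 bears a chlorine atom and a formyl group.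

The two molecules join at their ends. A new bond C9-C2 forms between a methylene end of the diene and the substituted carbon of the alkene, and a new bond C3-C8 forms between two methylene ends. In the same step, C9-C1, C7-C3 and C2-C8 each drop to a single bond, and C1-C7 rises to a double bond.

The product is the cyclohexene `O=C[C@@]1(Cl)CC=C(Cl)CC1`, which with its labels reads `O=C[C@@:2]1(Cl)[CH2:9][CH:1]=[C:7](Cl)[CH2:3][CH2:8]1`. Going round its ring, the atoms run C2, C9, C1, C7, C3, C8. The chlorine atom of the diene stays on C7, now an alkene carbon of the ring, and C1, the other alkene carbon, keeps its hydrogen. C2 keeps its chlorine atom and its formyl group, carries no hydrogen, and is the one stereocentre of the product as drawn. C2 and C7 stand opposite each other: C9 and C1 lie between them on one side, C8 and C3 on the other. C3, C8 and C9 are methylene groups of the ring.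

This reaction's class has a card, which rests on 38 reactions of our own computing; each is, as drawn, a Diels-Alder reaction, and has a path that joins its two ends; all of them are computed here along the path that puts the dienophile's carbonyl, cyano or nitro group exo (away from the diene's inner carbons) and places the carbon that bears it 1,4 to the diene's substituted carbon on the new ring, and pair a 2-substituted open-chain diene with a 1,1-disubstituted alkene. The level is ωB97M-V/def2-TZVP//B3LYP-D3(BJ)/def2-SVP in the gas phase, the energies are electronic, and a barrier counts from the separated molecules. The card's barriers have a median of 16.8 kcal/mol; eight of ten lie between 14.9 kcal/mol and 18.5 kcal/mol. The card's test on itself: each member is left out in turn and given the median of the others; the mean absolute error is 1.4 kcal/mol, and 82% of the estimates lie within two kcal/mol. Left out in its turn, this reaction is given 17.0 kcal/mol. Computed for this reaction itself, the barrier is 16.4 kcal/mol. That lies inside the span of the card's middle eight tenths. At 0.6 kcal/mol too high, the estimate's miss is smaller than the card's mean error of 1.4 kcal/mol. At the saddle point, for C9-C2 the card's middle eight tenths run from 2.51 Å to 2.79 Å, the card's estimate is 2.61 Å, the calculated length 2.77 Å; for C3-C8 the card's middle eight tenths run from 1.99 Å to 2.09 Å, the card's estimate is 2.04 Å, the calculated length 2.00 Å. Judged by how far the bond changes have come, the transition state is early.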